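Let us put the step on the board: `C/[CH:9]=[CH:4]/[CH+][C:5](Cl)=[CH2:7]>>C[C@H:9]1[CH2:7][C+:5](Cl)C=[CH:4]1`. One bond forms, C7-C9. C7-C5 drops to a single bond, C4-C9 drops to a single bond, and the bond from C4 to the unlabelled carbon next to it rises to a double bond. C5 carries the chlorine and C9 the methyl group. The reactant has its positive charge drawn on the unlabelled carbon between C4 and C5, and the product has it on C5. The product is drawn with a five-membered ring. The step drawn here, read from left to right, is a 4 pi electrocyclic ring closure of a pentadienyl cation.

What we want now is a height. How tall is the climb to the saddle point, and what do we mean when we say "the barrier"? Does the number move when we change the kind of energy, the level or the medium? We need a convention before any energy goes up. Unless something else is named, an energy here is an electronic energy at ωB97M-V/def2-TZVP on geometries from B3LYP-D3(BJ)/def2-SVP in the gas phase, and a barrier is counted from the reactant at its lowest located minimum. Our starting entry is a barrier in electronic energy above the reactant at its lowest located minimum at ωB97M-V/def2-TZVP//B3LYP-D3(BJ)/def2-SVP in the gas phase that comes to 11.4 kcal/mol.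

Now we walk through the kinds of energy, one term at a time. Zero-point energy goes in, and we write a barrier in electronic energy with zero-point energy above the reactant at its lowest located minimum at ωB97M-V/def2-TZVP//B3LYP-D3(BJ)/def2-SVP in the gas phase that comes to 11.1 kcal/mol. The enthalpy of activation is the difference in heat content between the saddle point and the reactant, vibrational and thermal energy included. On the board that is a barrier in enthalpy above the reactant at its lowest located minimum at ωB97M-V/def2-TZVP//B3LYP-D3(BJ)/def2-SVP in the gas phase that comes to 10.5 kcal/mol. Free energy is next, and we put down a barrier in free energy (harmonic, 1 atm) above the reactant at its lowest located minimum at ωB97M-V/def2-TZVP//B3LYP-D3(BJ)/def2-SVP in the gas phase that comes to 12.1 kcal/mol. Changing the standard state, we have a barrier in free energy (harmonic, 1 M) above the reactant at its lowest located minimum at ωB97M-V/def2-TZVP//B3LYP-D3(BJ)/def2-SVP in the gas phase that comes to 12.1 kcal/mol. A separate treatment of the low modes brings a barrier in free energy (low modes after Grimme, 1 atm) above the reactant at its lowest located minimum at ωB97M-V/def2-TZVP//B3LYP-D3(BJ)/def2-SVP in the gas phase that comes to 12.0 kcal/mol. Making both changes leaves us with a barrier in free energy (low modes after Grimme, 1 M) above the reactant at its lowest located minimum at ωB97M-V/def2-TZVP//B3LYP-D3(BJ)/def2-SVP in the gas phase that comes to 12.0 kcal/mol.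

Next we hold the geometries still and change the level. On the geometries optimised at B3LYP-D3(BJ)/def2-SVP, the saddle point's and those of the minima on both sides, the barrier in electronic energy above the reactant at its lowest located minimum in the gas phase comes to 13.5 kcal/mol at B3LYP-D3(BJ)/def2-SVP, 13.0 kcal/mol at B3LYP-D3(BJ)/6-31G(d), 12.5 kcal/mol at M06-2X/6-311+G(d,p) and 11.4 kcal/mol at ωB97M-V/def2-TZVP. And if we swap only the basis set? Going from B3LYP-D3(BJ)/def2-SVP to B3LYP-D3(BJ)/6-31G(d)//B3LYP-D3(BJ)/def2-SVP, in electronic energy in the gas phase, moves the barrier, counted from the reactant at its lowest located minimum, by 0.5 kcal/mol, which counts as about the same.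

Last we wrap a continuum around the cation, and two solvents with two models each go on the board. Going from the gas phase to a conductor-like polarizable continuum model of toluene at B3LYP-D3(BJ)/def2-SVP, in electronic energy, moves the barrier, counted from the reactant at its lowest located minimum, by 0.8 kcal/mol, which counts as about the same. With the other model of that solvent, going from the gas phase to the SMD (solvation model based on density) continuum model of toluene at B3LYP-D3(BJ)/def2-SVP, in electronic energy, moves the barrier, counted from the reactant at its lowest located minimum, by 1.0 kcal/mol, which counts as about the same. Turning to the second solvent, going from the gas phase to a conductor-like polarizable continuum model of acetonitrile at B3LYP-D3(BJ)/def2-SVP, in electronic energy, lowers the barrier, counted from the reactant at its lowest located minimum, by 1.3 kcal/mol. With its other model, going from the gas phase to the SMD (solvation model based on density) continuum model of acetonitrile at B3LYP-D3(BJ)/def2-SVP, in electronic energy, lowers the barrier, counted from the reactant at its lowest located minimum, by 1.6 kcal/mol.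

Where does the step lead? The closure shows a reaction energy in electronic energy between the minima at the two ends of the path at B3LYP-D3(BJ)/def2-SVP in the gas phase that comes to -24.5 kcal/mol. It also has a reaction energy in electronic energy between the minima at the two ends of the path at ωB97M-V/def2-TZVP//B3LYP-D3(BJ)/def2-SVP in the gas phase that comes to -28.7 kcal/mol.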